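Given `O=C1CC[N+:4](=[CH2:3])[N-:5]1.Fc1ccc(C[C:8]#[CH:9])cc1>>O=C1CC[N:4]2[CH2:3][C:8](Cc3ccc(F)cc3)=[CH:9][N:5]12`, what becomes of the bonds C3-C8, N5-C9, C3-N4 and C8-C9, and what barrier does this step have?

The step drawn here, read from left to right, is a 1,3-dipolar cycloaddition of an azomethine imine to an alkyne.

Two bonds have to be made, C3-C8 and N5-C9, and no drawn bond breaks. The azomethine imine is `[CH2:3]=[N+:4]1CCC(=O)[N-:5]1`, a five-membered ring of N4, N5, a carbonyl carbon and two methylene carbons. N4 carries the formal positive charge, is bonded to one of those ring methylene carbons and has a double bond to C3, an exocyclic methylene carbon. N5 carries the formal negative charge and is bonded to N4 and to the carbonyl carbon. The alkyne is `[CH:9]#[C:8]Cc1ccc(F)cc1`, and C8-C9 is its triple bond. It is a terminal alkyne: C9 bears one hydrogen, and C8 bears a methylene group that links it to a benzene ring with fluorine para to that link.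

C3 bonds to C8, the substituted alkyne carbon, and N5 bonds to C9, the terminal one. C3-N4 drops to a single bond, and C8-C9 is a double bond in the product, `O=C1CC[N:4]2[CH2:3][C:8](Cc3ccc(F)cc3)=[CH:9][N:5]12`. Its new ring has five members, N4, C3, C8, C9 and N5, and shares both nitrogens with the original ring. C3 is now a ring methylene, C8 bears the fluorobenzyl group, C9 keeps its hydrogen, and neither nitrogen carries a formal charge.

Both barriers count from the separated molecules, at B3LYP-D3(BJ)/def2-SVP in the gas phase, with geometries and harmonic frequencies of that level; in this class two molecules meet at the saddle point.

The energy that vibrations keep at absolute zero, the zero-point energy, differs between starting point and saddle point: that difference is added to the electronic barrier.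

This step's correction, +1.3 kcal/mol, is the barrier with zero-point energy, 5.7 kcal/mol, less the electronic barrier, 4.4 kcal/mol.

Four in five corrections among 392 counted steps of this class fall between +0.7 kcal/mol and +1.4 kcal/mol; the median is +1.0 kcal/mol; the step told here lies inside that range.

Adding 1.0 kcal/mol to the electronic barrier of each of these steps gave the one with zero-point energy to within 0.4 kcal/mol in at least four cases in five: the margin to keep.

The rule's answer for this step is 5.4 kcal/mol, the calculated barrier 5.7 kcal/mol; they part by 0.3 kcal/mol: inside the margin.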